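`[CH3:4][OH:9].COC[C:2](c1ccccc1Cl)=[O:8]`

How high is the barrier when an alcohol passes two hydrogens to this ketone, and how far does it differ from one surrounding to another?

Let us take it slowly and begin with the ketone as drawn. Its carbonyl carbon, C2, carries two groups besides O8: a methoxymethyl group on one side and a chlorophenyl ring on the other, with the chlorine on the ring carbon next to the one bonded to C2. O8 is double-bonded to C2 and carries nothing else. The partner is an alcohol. Its carbon, C4, carries three hydrogens, one of them named H4, and is single-bonded to the oxygen O9, which carries the hydrogen H9. Every atom in both molecules is neutral as drawn. Written out in full, the step is `[CH3:4][OH:9].COC[C:2](c1ccccc1Cl)=[O:8]>>[CH2:4]=[O:9].COC[C@@H:2](c1ccccc1Cl)[OH:8]`.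

Now read across the arrow, one atom at a time. H4 starts on C4 and ends on C2: the H4-C2 bond forms and the H4-C4 bond breaks. H9 starts on O9 and ends on O8: the H9-O8 bond forms and the O9-H9 bond breaks. That makes two bonds formed and two broken, with one hydrogen passing from carbon to carbon and the other from oxygen to oxygen. The two bonds between heavy atoms change as well. C4-O9 rises to a double bond, and the partner has become formaldehyde. C2-O8 drops to a single bond, and O8 with H9 is a hydroxyl group on C2. The ketone has become a secondary alcohol. C2 now carries four different groups: the former H4, the hydroxyl group, the methoxymethyl group and the chlorophenyl ring, and the product is drawn as one of its two mirror forms. The bonds of the methoxymethyl group and of the ring stay as drawn on both sides of the arrow.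

Now to your question: how high is the pass between these two ends?

Each number in a solvent rests on single points at the gas-phase geometries, in electronic energy at B3LYP-D3(BJ)/def2-SVP, and is set against the gas phase; the barrier is counted from the complex of the two partners; up to 0.5 kcal/mol counts as about the same. For this exchange of two hydrogens the calculation finds a barrier of 33.2 kcal/mol in the gas phase. Acetonitrile raises the barrier by 0.1 kcal/mol in the conductor-like model and lowers it by 0.3 kcal/mol in SMD: both count as about the same as in the gas phase. Toluene raises the barrier by 0.1 kcal/mol in the conductor-like model and lowers it by 0.1 kcal/mol in SMD: both count as about the same as in the gas phase. Between the two solvents in the conductor-like model the barrier differs by 0.0 kcal/mol, which counts as about the same. Charges are IAO charges. The named atoms are C2 and O8 of the ketone's carbonyl group, C4 and O9 of the alcohol partner, and the two hydrogens H4 and H9, and at them the H4-C2 and H9-O8 bonds form, the H4-C4 and O9-H9 bonds break, C4-O9 rises to a double bond and C2-O8 drops to a single bond. The named atoms bear 0.27 e less charge, whatever its sign, at the transition state than at the reactant end of the path. Of every 100 steps computed alike whose named atoms bear over 0.10 e less charge, signs aside, at the transition state, acetonitrile in the conductor-like model lowers the barrier in 30, leaves it about the same in 35 and raises it in 35: this step is one of the 35 with about the same barrier; in SMD acetonitrile leaves this step's barrier about the same.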